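How high is the barrier of this step at other levels of theory, once one set of geometries is in hand?

Let us begin with the structures: `O=[C:8]=[C:1](Cl)Cl.COC(OC)[C:7]#[CH:5]>>COC(OC)[C:7]1=[CH:5][C:1](Cl)(Cl)[C:8]1=O`. In the left-hand molecule, C1 carries two chlorine atoms and is double-bonded to C8, and C8 carries the oxygen. In the other molecule, C7 bears a carbon with two methoxy groups, and C5, at the far end of the triple bond, bears a hydrogen. The drawing asks for two new bonds: C1-C5 forms and C8-C7 forms. C1-C8 drops to a single bond, and C7-C5 is drawn as a double bond on the right. The product is drawn with a ring of four carbons, with both chlorines on C1, the oxygen on C8 and the dimethoxy-bearing carbon on C7.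

The step drawn here, read from left to right, is a [2+2] cycloaddition of a ketene with an alkyne to a cyclobutenone.

The saddle point and the minima on both sides were optimised at B3LYP-D3(BJ)/def2-SVP, and every other level here is a single point on those geometries. Two questions are open. How high is the barrier at each level? And by how much does each level stand apart from the geometry's own?

To set the ground, energies are given in electronic energy at B3LYP-D3(BJ)/def2-SVP in the gas phase and a barrier is counted from the separated molecules, unless something else is named. The calculation finds an 11.5 kcal/mol barrier above the separated molecules, in electronic energy at B3LYP-D3(BJ)/def2-SVP in the gas phase. Between the two ends of the step stands a -58.9 kcal/mol reaction energy between the separate, relaxed molecules of the two sides, in electronic energy at B3LYP-D3(BJ)/def2-SVP in the gas phase.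

Now take the single points one at a time, beginning with the level that carries the same functional name. Here the saddle point has an 18.0 kcal/mol barrier above the separated molecules, in electronic energy at B3LYP/6-31G(d)//B3LYP-D3(BJ)/def2-SVP in the gas phase. Beside it stands a -55.2 kcal/mol reaction energy between the separate, relaxed molecules of the two sides, in electronic energy at B3LYP/6-31G(d)//B3LYP-D3(BJ)/def2-SVP in the gas phase. With B3LYP-D3(BJ)/def2-SVP as the reference, B3LYP/6-31G(d)//B3LYP-D3(BJ)/def2-SVP gives a barrier, counted from the separated molecules, that is 6.5 kcal/mol higher, in electronic energy in the gas phase.

The next single point, on the same basis set, assigns the saddle point a 15.2 kcal/mol barrier above the separated molecules, in electronic energy at M06-2X/6-31G(d)//B3LYP-D3(BJ)/def2-SVP in the gas phase. For the two ends it has a -59.8 kcal/mol reaction energy between the separate, relaxed molecules of the two sides, in electronic energy at M06-2X/6-31G(d)//B3LYP-D3(BJ)/def2-SVP in the gas phase. With B3LYP-D3(BJ)/def2-SVP as the reference, M06-2X/6-31G(d)//B3LYP-D3(BJ)/def2-SVP gives a barrier, counted from the separated molecules, that is 3.7 kcal/mol higher, in electronic energy in the gas phase.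

The remaining single point brings a new basis set, and with it comes a 19.3 kcal/mol barrier above the separated molecules, in electronic energy at ωB97X-D/def2-TZVP//B3LYP-D3(BJ)/def2-SVP in the gas phase. The two ends then stand at a -56.3 kcal/mol reaction energy between the separate, relaxed molecules of the two sides, in electronic energy at ωB97X-D/def2-TZVP//B3LYP-D3(BJ)/def2-SVP in the gas phase. With B3LYP-D3(BJ)/def2-SVP as the reference, ωB97X-D/def2-TZVP//B3LYP-D3(BJ)/def2-SVP gives a barrier, counted from the separated molecules, that is 7.8 kcal/mol higher, in electronic energy in the gas phase.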